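The 2-furyl member: `c1coc([C:9]#[N+:5][CH-:3][C:4]2=[C:1]([CH3:8])CCCC2)c1>>c1coc(/[CH:9]=[N:5]/[CH:3]=[C:4]2/CCCC[C:1]2=[CH2:8])c1`

The cyano member: `N#C[C:9]#[N+:5][CH-:3][C:4]1=[C:1]([CH3:8])CCCC1>>N#C/[CH:9]=[N:5]/[CH:3]=[C:4]1/CCCC[C:1]1=[CH2:8]`

Read from left to right, both reactions drawn here are of one class: each is a [1,6] shift of hydrogen from a methyl group, cis to the dipole on the far carbon of the vinyl group, to the nitrile carbon of a C-vinyl nitrile ylide, giving a 2-azatriene.

The two reactants differ at one position: the group on C9 is a 2-furyl group in the 2-furyl member and a cyano group in the cyano member. Every other part of the two drawings is common to both. Each reactant contains a six-membered carbon ring with one double bond in the ring. In each reactant C9, the nitrile carbon, is bound to N5, which carries the formal positive charge. N5 is bonded in turn to C3, a carbon with one hydrogen and the formal negative charge. C3 is attached to the ring carbon C4, and C4 is joined by the ring double bond to C1, which bears the methyl carbon C8. H8 is one of the three hydrogens on C8.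

In both members the bond H8-C9 forms and the bond H8-C8 breaks, in the same step. C8-C1 rises to a double bond, C4-C3 rises to a double bond, C1-C4 drops to a single bond, and N5-C9 drops from a triple to a double bond. The varied group stands directly on C9, an atom that gains a bond in the reaction. In each product C9 carries the former H8 and the varied group, N5 links C9 to C3, C3 is doubly bonded to the ring carbon C4, and C8 is a methylene end on C1.

The numbers compared are electronic energies in the gas phase; at 1.0 kcal/mol or less a gap counts as too close to call; both members' barriers are counted from the reactant at its lowest located minimum; no structure is optimised anew for either level: the geometries are those of B3LYP-D3(BJ)/def2-SVP.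

At B3LYP-D3(BJ)/def2-SVP the barrier is 13.3 kcal/mol for the 2-furyl member and 15.6 kcal/mol for the cyano member, a gap of 2.3 kcal/mol with the 2-furyl member as the lower.

The barriers at B3LYP-D3(BJ)/def2-TZVP are 14.6 kcal/mol for the 2-furyl member and 16.6 kcal/mol for the cyano member; the gap is 2.0 kcal/mol, and the lower barrier is the 2-furyl member's.

Going from B3LYP-D3(BJ)/def2-SVP to B3LYP-D3(BJ)/def2-TZVP, the barrier of the 2-furyl member moves by +1.3 kcal/mol, that of the cyano member by +1.0 kcal/mol; the cyano member's barrier less the 2-furyl member's makes a gap of +2.3 kcal/mol before the change and of +2.0 kcal/mol after, a move of 0.3 kcal/mol.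

Taking the counted pairs of the class together, 123 pairs of 113 reactions, by size, the median move is 1.3 kcal/mol for a barrier and 0.3 kcal/mol for a gap, and eight gaps of ten move by 0.6 kcal/mol or less; taken over the 40 pairs whose gap is called at B3LYP-D3(BJ)/def2-SVP: the same order at B3LYP-D3(BJ)/def2-TZVP in 31, the other order in none, too close to call in 9; this pair is one of those counted.

If a further pair of this class is in question, the gap at B3LYP-D3(BJ)/def2-TZVP is estimated as the gap at B3LYP-D3(BJ)/def2-SVP, plus or minus 0.6 kcal/mol in eight cases of ten; a barrier by itself moves by 1.3 kcal/mol in the median, at least twice as far as a gap (0.3 kcal/mol); the 0.6 kcal/mol comes from the spread of the gaps' moves and says nothing of the error of either level.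

This pair's gap moves by 0.3 kcal/mol, within the allowance of 0.6 kcal/mol; the 2-furyl member has the lower barrier at B3LYP-D3(BJ)/def2-SVP and at B3LYP-D3(BJ)/def2-TZVP alike: the order holds.

How often such an estimate holds was counted on some computed cases of the class; for further cases it may hold less often.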